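`C[C:5]#[N+:2][CH2-:3].CC[C:6](C(F)F)=[O:9]`

A methyl group sits on C5 of the ylide, and an ethyl group and a difluoromethyl group sit on the carbonyl carbon C6 of the ketone, in `C[C:5]#[N+:2][CH2-:3].CC[C:6](C(F)F)=[O:9]>>CC[C@:6]1(C(F)F)[C:5](C)=[N:2][CH2:3][O:9]1`. As drawn, from left to right, this step is a 1,3-dipolar cycloaddition of a nitrile ylide to a carbonyl group.

What is each molecule on the left? The ylide is a chain with N2 flanked by two carbons: N2 carries the formal positive charge, and C3, a methylene carbon bonded to it, carries the formal negative charge. Its carbon-nitrogen triple bond holds the methyl-bearing carbon C5. The ketone has its double bond between C6 and O9 and carries no formal charge.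

And on the right? One neutral molecule stands there, a five-membered ring with one oxygen and one nitrogen among its members.

Which bonds are new, and which are gone? Two bonds form, C5-C6 and C3-O9. C6-O9 drops to a single bond. The carbon-nitrogen triple bond appears as a double bond on the product side, and both formal charges are gone.

What stands at the reacting atoms in the product? C6 bears four different groups, the ethyl group, the difluoromethyl group, O9 and C5, and is drawn as a stereocentre with one configuration. C3 is a methylene group between N2 and O9.

Electronic energies in the gas phase are used throughout; by reaction energy is meant the difference between the separate, relaxed molecules of the two sides; one set of geometries, optimised at B3LYP-D3(BJ)/def2-SVP, serves both levels.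

The reaction energy of this step is -52.3 kcal/mol at B3LYP/def2-SVP, -60.5 kcal/mol at B3LYP-D3(BJ)/def2-SVP: the reaction energy shifts by -8.2 kcal/mol.

In this class, with 51 steps counted, the shift has its median at -7.0 kcal/mol; -8.4 kcal/mol to -4.8 kcal/mol holds eight of ten; this step, one of those counted, lies inside that span.

With a further step of this class in hand, the reaction energy at B3LYP-D3(BJ)/def2-SVP is estimated as the one at B3LYP/def2-SVP less 7.0 kcal/mol, with a margin of 2.2 kcal/mol, as far as that span reaches from the median; the margin tells how well the one level can stand in for the other in this class, not how accurate either is.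

This step by the rule: -52.3 kcal/mol less 7.0 kcal/mol comes to -59.3 kcal/mol, where B3LYP-D3(BJ)/def2-SVP gives -60.5 kcal/mol, a gap of 1.2 kcal/mol, inside the margin.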